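Bonds to make and break in `C[C:3]#[C:7][CH2:5][O:2][S@:4](=O)c1ccoc1>>C[C:3](=[C:7]=[CH2:5])[S:4](=O)(c1ccoc1)=[O:2]`: C3-S4 forms, C5-O2 breaks. Reading the atoms across the arrow: C3 carries the methyl group, and the furan ring stays on S4 throughout. O2 stays on S4 as well and rises to a double bond with it. C7-C5 rises to a double bond, and C3-C7 goes from triple to double as drawn, so C3, C7 and C5 end up as an allene.

As drawn, from left to right, this step is a [2,3] rearrangement of a propargyl sulfinate to an allenyl sulfone.

At the saddle point the reacting atoms form a ring of five atoms. That saddle point and the minima on both sides were optimised at B3LYP-D3(BJ)/def2-SVP, and every other level in these notes is a single point on those geometries. How high is the barrier at the geometries' own level? What does each other level do to that number? And what becomes of the reaction energy?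

Unless the sentence names something else, read every energy as electronic energy at B3LYP-D3(BJ)/def2-SVP in the gas phase and every barrier as measured from the reactant at its lowest located minimum.

Shifts come first, one functional after another and, under each, one basis set after another. With B3LYP-D3(BJ)/def2-SVP as the reference, B3LYP/6-31G(d)//B3LYP-D3(BJ)/def2-SVP gives a barrier, counted from the reactant at its lowest located minimum, that is 1.2 kcal/mol higher, in electronic energy in the gas phase. Still under the first functional's name, with B3LYP-D3(BJ)/def2-SVP as the reference, B3LYP-D3(BJ)/def2-TZVP//B3LYP-D3(BJ)/def2-SVP gives a barrier, counted from the reactant at its lowest located minimum, that is 6.2 kcal/mol lower, in electronic energy in the gas phase. Moving on to the second functional, with B3LYP-D3(BJ)/def2-SVP as the reference, M06-2X/6-31G(d)//B3LYP-D3(BJ)/def2-SVP gives a barrier, counted from the reactant at its lowest located minimum, that is 2.1 kcal/mol higher, in electronic energy in the gas phase. Its other basis set comes next, and with B3LYP-D3(BJ)/def2-SVP as the reference, M06-2X/def2-TZVP//B3LYP-D3(BJ)/def2-SVP gives a barrier, counted from the reactant at its lowest located minimum, that is 1.4 kcal/mol lower, in electronic energy in the gas phase. The third functional appears with one basis set, and with B3LYP-D3(BJ)/def2-SVP as the reference, ωB97X-D/def2-TZVP//B3LYP-D3(BJ)/def2-SVP gives a barrier, counted from the reactant at its lowest located minimum, that is 4.9 kcal/mol lower, in electronic energy in the gas phase.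

Now the barriers themselves, in the same order of levels, with the reference at the head. In the calculation, on the geometries optimised at B3LYP-D3(BJ)/def2-SVP, the saddle point's and those of the minima on both sides, the barrier in electronic energy above the reactant at its lowest located minimum in the gas phase comes to 33.5 kcal/mol at B3LYP-D3(BJ)/def2-SVP, 34.7 kcal/mol at B3LYP/6-31G(d), 27.3 kcal/mol at B3LYP-D3(BJ)/def2-TZVP, 35.6 kcal/mol at M06-2X/6-31G(d), 32.1 kcal/mol at M06-2X/def2-TZVP and 28.6 kcal/mol at ωB97X-D/def2-TZVP.

That leaves the two ends of the step, reactant and product, taken level by level in the same order. The reference level has a reaction energy of -0.8 kcal/mol between the reactant and the product, each at its lowest located minimum, in electronic energy at B3LYP-D3(BJ)/def2-SVP in the gas phase. The first single point brings a reaction energy of -1.5 kcal/mol between the reactant and the product, each at its lowest located minimum, in electronic energy at B3LYP/6-31G(d)//B3LYP-D3(BJ)/def2-SVP in the gas phase. Its neighbour in the order has a reaction energy of -14.4 kcal/mol between the reactant and the product, each at its lowest located minimum, in electronic energy at B3LYP-D3(BJ)/def2-TZVP//B3LYP-D3(BJ)/def2-SVP in the gas phase. For the second functional the step carries a reaction energy of -1.5 kcal/mol between the reactant and the product, each at its lowest located minimum, in electronic energy at M06-2X/6-31G(d)//B3LYP-D3(BJ)/def2-SVP in the gas phase. Its other basis set brings a reaction energy of -9.8 kcal/mol between the reactant and the product, each at its lowest located minimum, in electronic energy at M06-2X/def2-TZVP//B3LYP-D3(BJ)/def2-SVP in the gas phase. The third functional closes the notes with a reaction energy of -14.8 kcal/mol between the reactant and the product, each at its lowest located minimum, in electronic energy at ωB97X-D/def2-TZVP//B3LYP-D3(BJ)/def2-SVP in the gas phase.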